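`C[C:2]1(C)C[C:4]1(N)[O:7][C:5](=O)O`

Look at the reactant before anything else: `CC1(C)[CH2:3][C:4]1(N)[O:7][C:5](=O)O`. You see a ring of three carbons. One ring carbon, C4, bears an amino group and the oxygen O7, and O7 is bonded in turn to C5, the carbon of a carboxyl-type group that also holds a carbonyl oxygen and a hydroxyl group. What are the two other ring carbons? One is the methylene carbon C3. The other, labelled C2 in `C[C:2]1(C)C[C:4]1(N)[O:7][C:5](=O)O`, bears two methyl groups.

Here is the fork. In channel 1, written `CC1(C)[CH2:3][C:4]1(N)[O:7][C:5](=O)O>>CC(C)([CH2:3][C:5](=O)O)[C:4](N)=[O:7]`, C4-C3 breaks, C5-O7 breaks, and C3-C5 forms. In channel 2, written `C[C:2]1(C)C[C:4]1(N)[O:7][C:5](=O)O>>C[C:2](C)(C[C:4](N)=[O:7])[C:5](=O)O`, C4-C2 breaks, C5-O7 breaks, and C2-C5 forms. In both products C4-O7 rises to a double bond, which gives an amide group, and C5 becomes the carbon of a carboxylic acid. In each channel the reacting atoms make a ring of four atoms at the transition state. The one thing that differs is the ring carbon that receives C5.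

What would you say from the drawings alone? The forecaster reasoned that the ring carbon leaving C4 would be short of electrons at the stretched ring bond. It reasoned that two methyl groups should support such a carbon, and that the ring bond at the dimethyl carbon should be the weaker one. The forecaster thought that a fully substituted carbon would be an awkward place for C5 to arrive. The forecaster judged that the electronic help would outweigh this and that channel 2 would have the lower barrier by a small margin.

Now the two saddle points. A word on terms: by bond order is meant the Wiberg bond order in the IAO basis, at B3LYP-D3(BJ)/def2-SVP on the data set's geometries. How far have the carbon-carbon bonds of channel 1 come? There C4-C3 stands at 65% of its change in bond order at the transition state of channel 1, and C3-C5 stands at 37% of its change in bond order. On the two breaking bonds: C4-C3 is further along than C5-O7 at the transition state of channel 1. The calculation also gives a synchronicity of 0.76 at the transition state of channel 1. Turn to channel 2, where C4-C2 stands at 68% of its change in bond order at the transition state of channel 2, and C2-C5 stands at 33% of its change in bond order. On its two breaking bonds: at the transition state of channel 2, C4-C2 is further along than C5-O7. The calculation gives a synchronicity of 0.71 at the transition state of channel 2. Side by side, the two channels are about the same in the mean share of their change in bond order that the three forming and breaking bonds have made and the share of its change in bond order that C5-O7 has made, all at the transition state. On position, the transition state is central in both channels.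

Next you need energies, and with them a convention: unless something else is named, an energy here is an electronic energy at B3LYP-D3/TZVP in the gas phase, and a barrier is counted from the reactant as the data set optimised it on its own. The energies are the RGD1 data set's own, at B3LYP-D3/TZVP; the set assigned each saddle point to its reaction with a trained classifier and reports no path followed from any of them at a DFT level; bond orders and charges are ours, at B3LYP-D3(BJ)/def2-SVP on the data set's geometries. What do the two sides of each reaction differ by? The calculation finds that the reaction energy in electronic energy at B3LYP-D3/TZVP in the gas phase (between the molecules of the two sides, each as the data set optimised it on its own) on channel 2, -34.2 kcal/mol, is lower than that on channel 1, -32.8 kcal/mol.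

And the barriers? The calculation finds that the barrier in electronic energy at B3LYP-D3/TZVP in the gas phase (above the reactant as the data set optimised it on its own) of channel 2 lies 1.7 kcal/mol above that of channel 1. By these barriers, channel 1 is favoured over channel 2, of the channels that the data set holds from this reactant. On the two barriers: the blind forecast that channel 2 would have the lower barrier does not hold: the barrier in electronic energy at B3LYP-D3/TZVP in the gas phase (above the reactant as the data set optimised it on its own) on channel 2, 54.9 kcal/mol, is higher than that on channel 1, 53.2 kcal/mol. On the size of the gap: the blind forecast of 3.0 kcal/mol for the gap by which channel 2 would lie below the other, both barriers taken in electronic energy at B3LYP-D3/TZVP in the gas phase (above the reactant as the data set optimised it on its own), came out 4.7 kcal/mol too large.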